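The bonds to be made and broken are read from `COc1ccc([C:4](=[O:3])[CH:10]=[C:7]=[O:6])cc1.[CH:1]#[CH:5]>>COc1ccc(-[c:4]2[o:3][cH:1][cH:5][c:7](=[O:6])[cH:10]2)cc1`: O3-C1 and C7-C5 form, and no bond breaks. The step drawn here, read from left to right, is a [4+2] cycloaddition of an alpha-oxoketene with an alkyne to a 4H-pyran-4-one.

The oxoketene is a chain of three carbons with an oxygen at each end. C4 is double-bonded to O3 and carries a benzene ring, which has a methoxy group in the para position. A single bond joins C4 to C10, and C10 bears one hydrogen. C10 is double-bonded to C7, and C7 is double-bonded to O6. The other molecule is acetylene: C1 and C5 are joined by a triple bond, and each bears one hydrogen and nothing else. C1 and C5 carry the same substituent, so the drawing gives one constitution whichever alkyne carbon meets O3.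

The atoms that take up the alkyne are O3 and C7, the two ends of the four-atom unit O3, C4, C10, C7. O3 bonds to C1, and C7 bonds to C5. Inside that unit, O3-C4 drops to a single bond, C4-C10 rises to a double bond, and C10-C7 drops to a single bond. In the alkyne, C1-C5 drops to a double bond. O6 is drawn as a doubly bonded oxygen on C7 on both sides of the arrow.

What is new in the product is a six-membered ring, running O3, C1, C5, C7, C10, C4 and back to O3. O3 now bears two carbons, C4 and C1. C7 now bears C5 beside C10 and O6. The methoxy-substituted benzene ring remains on C4, and C1, C5 and C10 each still bear their hydrogen.

In this class two molecules meet at the saddle point; level, geometries and harmonic frequencies: B3LYP-D3(BJ)/def2-SVP; ideal gases, 298.15 K, 1 atm each; barriers count from the separated molecules. From electronic to Gibbs free energy a barrier adds three changes: zero-point energy, thermal enthalpy, and entropy times minus the temperature. This reaction's barrier: 14.9 kcal/mol in electronic energy, 26.4 kcal/mol in free energy; the correction is +11.5 kcal/mol. By itself the entropy term is +11.2 kcal/mol: two molecules that moved freely are one unit at the saddle point, and that motion is now vibration. Over 239 counted reactions of the class: a median of +12.7 kcal/mol, +11.4 kcal/mol to +13.9 kcal/mol for four in five; here it lies inside that range. Among these reactions a correction of +12.7 kcal/mol brought the electronic barrier to the one in free energy, within a margin of 1.3 kcal/mol, in at least four cases in five. 14.9 kcal/mol plus 12.7 kcal/mol makes 27.6 kcal/mol; computed: 26.4 kcal/mol; the gap, 1.2 kcal/mol, lies inside the margin. With the geometries unchanged, a better level, ωB97M-V/def2-TZVP, gives this step an electronic barrier of 23.0 kcal/mol.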